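I start with `CS[C:9]1=[CH:6][C@@H:4]2[CH:11]=[CH:5][C@@:1]1(c1ccccc1)[O:7][C:10]2=O` as drawn. C1 carries the phenyl group. It is also bonded to O7, C5 and C9. C9, its neighbour, carries the methylthio group and is doubly bonded to C6. C4 carries a hydrogen and is bonded to C6, C11 and the carbonyl carbon C10. O7 links C10 to C1. So a lactone bridge of two atoms spans the molecule from C4 to C1.

Now the ring. Going round from C1, I pass C9, C6, C4, C11 and C5, and I am back at C1. The carbocycle in the drawing has six members.

What has to go? Two bonds have to break: C1-O7 and C4-C10. C10, its carbonyl oxygen and O7 leave as `O=C=O`. The carbocycle keeps its phenyl and methylthio groups and ends as `CS[c:9]1[cH:6][cH:4][cH:11][cH:5][c:1]1-c1ccccc1`. C11-C5 and C6-C9 are drawn double now and end as ring bonds of the benzene. C4-C11, C4-C6, C5-C1 and C1-C9 are drawn single now and end as ring bonds of the benzene too. C10-O7 is drawn single now and ends as a double bond of the carbon dioxide.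

As drawn, from left to right, this step is a retro-Diels-Alder loss of carbon dioxide from the bicyclic adduct of a 2-pyrone and an alkyne.

What should these structures lead one to think? The forecaster reasoned that the step should be strongly downhill because a benzene ring would form and a very stable small molecule would leave. It concluded that the transition state should come early. The forecaster judged the two breaking bonds to be unequal. It reasoned that stretching C1-O7 would put partial positive charge on C1, where the phenyl group and the sulfur should stabilise it, but it was probably mistaken about the sulfur, which sits on the middle carbon of the C1-C9-C6 allyl unit and cannot share that charge by conjugation. The departing oxygen was thought to accept negative charge well. The forecaster expected charge at C4 to sit less favourably. It expected C1-O7 to lengthen first and C4-C10 to follow in the same stage. It pictured a single transition state with no intermediate, since the growing benzene ring should pull the second bond apart once the first had loosened. The forecaster reasoned that two sigma bonds would have to break before the new ring paid back, and it expected the substituents on C1 and C9 to lower that cost. The forecaster judged the barrier from that balance.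

Now I walk the path from the reactant end. The level is B3LYP-D3(BJ)/def2-SVP in the gas phase and the energies are given in electronic energy, unless something else is named; a barrier is counted from the minimum at the reactant end of the path. Bond orders are Wiberg bond orders in the IAO basis. I keep my eye on C1-O7 and C4-C10. I take my first look right at the start of the stretch.

At 1% of the stretch of the path in which the bonds change the electronic energy at B3LYP-D3(BJ)/def2-SVP in the gas phase is 4.6 kcal/mol above the minimum at the reactant end of the path, with C4-C10 at 1.55 Å (bond order 0.89), C1-O7 at 1.58 Å (0.81).

Next I go to the top. Where does the transition state lie? The transition state comes at 36% of the stretch of the path in which the bonds change. The blind forecast that the transition state would be early holds: judged by how far the bond changes have come, the transition state is early.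

How high is that top? The calculation puts it at a 13.8 kcal/mol barrier in electronic energy above the minimum at the reactant end of the path at B3LYP-D3(BJ)/def2-SVP in the gas phase. Beside it stands an 18.9 kcal/mol barrier in electronic energy above the minimum at the reactant end of the path at ωB97M-V/def2-TZVP//B3LYP-D3(BJ)/def2-SVP in the gas phase. The blind forecast of 24.0 kcal/mol for the barrier in electronic energy above the minimum at the reactant end of the path at B3LYP-D3(BJ)/def2-SVP in the gas phase lies 10.2 kcal/mol over the calculated value.

What do my two bonds look like up there? At 36% of the stretch of the path in which the bonds change the electronic energy at B3LYP-D3(BJ)/def2-SVP in the gas phase is 13.8 kcal/mol above the minimum at the reactant end of the path, with C4-C10 at 1.70 Å (bond order 0.70), C1-O7 at 1.95 Å (0.44).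

Which of the two moves first? C1-O7 is further along than C4-C10 at the transition state. I check this against the midpoints of the two changes. C1-O7 is half changed at 35% of the stretch of the path in which the bonds change, and C4-C10 is half changed at 54% of that stretch. Turning to the sequence, the blind forecast that C1-O7 would change before C4-C10 along the path holds: along the path C1-O7 changes before C4-C10. As for the shape of the path, the forecast that the path would run in one stage holds: along the path the bonds change in one stage.

Past the top I stop once more at the same two bonds.

At 98% of the stretch of the path in which the bonds change the electronic energy at B3LYP-D3(BJ)/def2-SVP in the gas phase is 22.3 kcal/mol below the minimum at the reactant end of the path, with C4-C10 at 2.39 Å (bond order 0.08), C1-O7 at 2.37 Å (0.02). The point at 98% of that stretch is not the path's end: its energy stands 30.3 kcal/mol above the minimum at the product end of the path. The whole step has a reaction energy of -52.6 kcal/mol in electronic energy between the minima at the two ends of the path at B3LYP-D3(BJ)/def2-SVP in the gas phase.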